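The bonds to make and break come straight from the drawing, `CC(C)[C:5]#[N+:6][O-:7].COC[CH:8]=[S:1]>>COC[C@@H:8]1[O:7][N:6]=[C:5](C(C)C)[S:1]1`: C5-S1 forms, O7-C8 forms, S1-C8 drops to a single bond, and the triple bond C5-N6 ends as a double bond. Nothing breaks outright. The step drawn here, read from left to right, is a 1,3-dipolar cycloaddition of a nitrile oxide to a thiocarbonyl group. Partner A is `CC(C)[C:5]#[N+:6][O-:7]`, which bears C5, N6 and O7, and partner B is `COC[CH:8]=[S:1]`, which bears S1 and C8.

Now look at what surrounds the reacting atoms. C5 carries the isopropyl group, and C8 carries a hydrogen and the methoxymethyl group. In the product, S1 and O7 both sit on C8, and S1 also sits on C5. The product holds a five-membered ring.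

So you have some open questions. How long are the two new bonds at the saddle point? Does one of them run ahead of the other? How high is the climb, and where does the step end?

Begin with the geometry. The saddle point has lengths of 2.48 Å for C5-S1 and 2.30 Å for O7-C8 at the transition state. Set beside those stand C5-S1 at 1.78 Å at the product end of the path and O7-C8 at 1.43 Å.

Bond orders come next, and here charges are IAO charges and bond orders are Wiberg bond orders in the IAO basis, at B3LYP-D3(BJ)/def2-SVP. Which of the two new bonds has come further? The bond order of C5-S1 at the transition state, 0.25, and that of O7-C8, 0.24, are about the same, and C5-S1 and O7-C8 are about equally far along at the transition state. And how far have they come? The two forming bonds have made 24% of their change in bond order on average at the transition state. Where does that place the saddle point between reactant and product? The transition state is early, and along the path the bonds change in one stage.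

Next, the orbitals. Which pairing of frontier orbitals lies closer in energy? In the calculation, the gap from the HOMO of partner A to the LUMO of partner B at B3LYP-D3(BJ)/def2-SVP, 4.4 eV, is smaller than the gap from the HOMO of partner B to the LUMO of partner A at B3LYP-D3(BJ)/def2-SVP, 6.8 eV.

Now for the climb itself. Unless the sentence names something else, read every energy as electronic energy at ωB97M-V/def2-TZVP on geometries from B3LYP-D3(BJ)/def2-SVP in the gas phase and every barrier as measured from the separated molecules. For this step the calculation finds a barrier of 0.9 kcal/mol at ωB97M-V/def2-TZVP//B3LYP-D3(BJ)/def2-SVP in the gas phase, in electronic energy, above the separated molecules. The same saddle point also carries a barrier of 7.0 kcal/mol at ωB97M-V/def2-TZVP//B3LYP-D3(BJ)/def2-SVP in the gas phase, in electronic energy, above the complex of the two partners.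

What does it cost to bend each partner into its shape at the saddle point? Here, the electronic distortion energy of partner B at B3LYP-D3(BJ)/def2-SVP in the gas phase, 3.2 kcal/mol, is smaller than that of partner A, 12.0 kcal/mol. Against that cost you can set an electronic interaction energy of -18.0 kcal/mol between the two distorted partners at the transition state at B3LYP-D3(BJ)/def2-SVP in the gas phase.

And where does the step end? The calculation arrives at a -50.3 kcal/mol reaction energy at ωB97M-V/def2-TZVP//B3LYP-D3(BJ)/def2-SVP in the gas phase, in electronic energy, between the separate, relaxed molecules of the two sides.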